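On seeing the structures, the forecaster thought of a shift of the carbonate group from one end of the alkene to the other. The starting material is `C/[CH:5]=[C:7](\[OH:4])[O:9][C:2](O)=[O:6]` and what comes out is `[H]/[O+:4]=[C-:7]\[CH:5](C)[O:6][C:2](O)=[O:9]`. As drawn, C7 carries the hydroxyl oxygen O4 and the ester oxygen O9, and it is doubly bonded to C5, the carbon with the methyl group. O9 is tied to the carbonate carbon C2, whose carbonyl oxygen is O6. Across the step C5-O6 forms and C7-O9 breaks. The atoms C5, C7, O9, C2 and O6 make a ring of five at the transition state, and O4 stays outside it.

The forecaster reasoned that the fate of C7 would decide the cost. It pictured C7 as left with only the hydroxyl group and C5 once O9 has gone. The forecaster judged that such a carbene carbon would get help from the lone pair on O4, but that it would still lie a long way above the closed-shell starting material. The methyl group on C5 was expected to do next to nothing. From this climb the forecaster inferred that the transition state would come late and would look like the carbene. It thought that the link to O9 would be largely gone there and that the link to O6 would be largely made. The forecaster also argued that a shift through so small a ring would suffer from poor overlap between O6 and C5, and that this would push the barrier up further. The forming bond was expected to be already short at the top of the path, and the breaking one was expected to be clearly stretched.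

Now to the optimised structures, geometry before energy. The bond to be made is the one to look at to begin with. At the end of the path the calculation has C5-O6 at 1.46 Å at the product end of the path, which is the length this bond is heading for. The saddle point shows C5-O6 at 1.75 Å at the transition state. For this distance, the forecast of 1.90 Å for C5-O6 came out 0.15 Å too long, which counts as a hit.

The bond that has to go starts out with C7-O9 at 1.41 Å at the reactant end of the path. At the top of the path the computed geometry has C7-O9 at 1.86 Å at the transition state. The forecast of 1.95 Å for C7-O9 came out 0.09 Å too long, which counts as a hit.

Lengths say only so much about how far a bond has come, and bond orders are the other handle on that question. A note on definitions: the charges are IAO charges and the bond orders are of Wiberg's kind, in the IAO basis, at B3LYP-D3(BJ)/def2-SVP. In these terms the saddle point carries a C5-O6 bond order of 0.53 at the transition state and a C7-O9 bond order of 0.43. Counted as progress, C5-O6 stands at 62% of its change in bond order, and C7-O9 stands at 52% of its change in bond order. The two bonds can also be read as a pair: on average the two forming and breaking bonds stand at 57% of their change in bond order. The bonds around them have moved as well. On the propenyl side the calculation finds a C7-O4 bond order of 1.25 and a C7-C5 bond order of 1.27. Inside the carbonate there are a C2-O9 bond order of 1.42 and a C2-O6 bond order of 1.31. As for how the changes are spread over the path, along the path the bonds change in one stage. On where the saddle point sits between the two ends, the blind forecast that the transition state would be late does not hold: the transition state is central.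

What remains is the height of the climb. The convention comes before any energy: what follows is electronic energy at ωB97M-V/def2-TZVP on geometries from B3LYP-D3(BJ)/def2-SVP in the gas phase wherever nothing else is named, with each barrier counted from the minimum at the reactant end of the path. The far end of the path lies at a reaction energy of 42.3 kcal/mol in electronic energy between the minima at the two ends of the path at ωB97M-V/def2-TZVP//B3LYP-D3(BJ)/def2-SVP in the gas phase. The barrier was evaluated with three functionals on one set of geometries. One of them returns a 68.6 kcal/mol barrier in electronic energy above the minimum at the reactant end of the path at B3LYP-D3(BJ)/def2-SVP in the gas phase. Another puts it at a 69.6 kcal/mol barrier in electronic energy above the minimum at the reactant end of the path at M06-2X/def2-TZVP//B3LYP-D3(BJ)/def2-SVP in the gas phase. The third comes out with a 64.8 kcal/mol barrier in electronic energy above the minimum at the reactant end of the path at ωB97M-V/def2-TZVP//B3LYP-D3(BJ)/def2-SVP in the gas phase. Against that number, the blind forecast of 52.0 kcal/mol for the barrier in electronic energy above the minimum at the reactant end of the path at ωB97M-V/def2-TZVP//B3LYP-D3(BJ)/def2-SVP in the gas phase came out 12.8 kcal/mol too low.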